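`C1CC[CH:9]=[N+:4]([O-:2])C1.C1COC([C:5]#[CH:1])O1`

If I change the group on C5 of the alkyne, how does the barrier respond, and what else changes along with it?

Let us take this slowly. The one position that varies is the group on C5, and five groups are tried there: 1,3-dioxolan-2-yl, 3-furyl, (methoxycarbonyl)methyl, 4-pyridyl and 2-furyl. Everything else in the reaction stays the same from member to member. Look at one member as drawn: `C1CC[CH:9]=[N+:4]([O-:2])C1.C1COC([C:5]#[CH:1])O1>>C1CC[C@@H:9]2[N:4](C1)[O:2][CH:1]=[C:5]2C1OCCO1`. The partner that never changes is `[O-:2][N+:4]1=[CH:9]CCCC1`, a six-membered ring in which N4 carries the positive charge, holds O2 with its negative charge, and is doubly bonded to C9. The other partner, here `[CH:1]#[C:5]C1OCCO1`, has a triple bond between C5 and C1, and C1 bears a hydrogen at the end of the chain.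

Now follow the atoms. Two bonds form, C9-C5 and O2-C1, and they join the two partners at both ends of the triple bond. C9-N4 drops to a single bond, and C5-C1 is drawn as a double bond in the product, `[CH:1]1=[C:5](C2OCCO2)[C@@H:9]2CCCC[N:4]2[O:2]1`. In that product C9, N4, O2, C1 and C5 make up a new five-membered ring, which shares C9 and N4 with the old six-membered ring. In every member, the reacting atoms at the transition state form a ring of five atoms.

What differs, then, and where does it sit? The group hangs on C5, the very carbon that takes up the new bond to C9, and C1 keeps its hydrogen in every member. Three of the groups attach through a carbon of a ring drawn with alternating double bonds. In 2-furyl that carbon is bonded directly to the ring oxygen, and in 3-furyl one carbon stands between the two. In 4-pyridyl the six-membered ring has its nitrogen opposite the attached carbon. The other two groups attach through a saturated carbon. In 1,3-dioxolan-2-yl that carbon sits in a five-membered ring between two oxygens, and in (methoxycarbonyl)methyl it is a methylene joined to the ester group in an open chain.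

How high is the barrier for each of them? One convention covers the energies that come next. The setting, unless another is named: electronic energy, ωB97M-V/def2-TZVP//B3LYP-D3(BJ)/def2-SVP, the gas phase, with a barrier measured from the complex of the two partners. Across the five groups, the lowest barriers in electronic energy above the complex of the two partners at ωB97M-V/def2-TZVP//B3LYP-D3(BJ)/def2-SVP in the gas phase in the series are about the same: 16.2 kcal/mol for the 4-pyridyl member and 16.4 kcal/mol for the 2-furyl member. Two of the other groups can be set side by side: the barrier in electronic energy above the complex of the two partners at ωB97M-V/def2-TZVP//B3LYP-D3(BJ)/def2-SVP in the gas phase for the 3-furyl member, 19.7 kcal/mol, is higher than that for the 1,3-dioxolan-2-yl member, 18.1 kcal/mol. The remaining group comes with a barrier for the (methoxycarbonyl)methyl member of 19.1 kcal/mol in electronic energy above the complex of the two partners at ωB97M-V/def2-TZVP//B3LYP-D3(BJ)/def2-SVP in the gas phase. The five barriers together span a range of 3.5 kcal/mol between the lowest and the highest value of the barrier in electronic energy above the complex of the two partners at ωB97M-V/def2-TZVP//B3LYP-D3(BJ)/def2-SVP in the gas phase in the series.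

Now look at the top of the climb itself. How far have the two new bonds come there? We need one definition for that. The charges are IAO charges and the bond orders are of Wiberg's kind, in the IAO basis, at B3LYP-D3(BJ)/def2-SVP. For the whole series, the transition state is early in all five members. Begin with the two groups attached through a saturated carbon. C9-C5 has made 32% of its change in bond order at the transition state of the 1,3-dioxolan-2-yl member, and O2-C1 has made 34% of its change in bond order. In the calculation, at the transition state of the 1,3-dioxolan-2-yl member, O2-C1 and C9-C5 are about equally far along. C9-C5 has made 31% of its change in bond order at the transition state of the (methoxycarbonyl)methyl member, and O2-C1 has made 30% of its change in bond order. Here too, C9-C5 and O2-C1 are about equally far along at the transition state of the (methoxycarbonyl)methyl member. Turn then to the three groups attached through a ring drawn with alternating double bonds. C9-C5 has made 31% of its change in bond order at the transition state of the 3-furyl member, and O2-C1 has made 38% of its change in bond order. C9-C5 has made 26% of its change in bond order at the transition state of the 4-pyridyl member, and O2-C1 has made 41% of its change in bond order. C9-C5 has made 28% of its change in bond order at the transition state of the 2-furyl member, and O2-C1 has made 34% of its change in bond order.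

One further quantity remains, and it belongs to the two ends of the path. Every member closes the same new ring, with its group still on C5. For the step as a whole, the calculation arrives at a reaction energy of -42.8 kcal/mol in electronic energy between the minima at the two ends of the path at ωB97M-V/def2-TZVP//B3LYP-D3(BJ)/def2-SVP in the gas phase for the 1,3-dioxolan-2-yl member. Beside it stands a reaction energy of -39.9 kcal/mol in electronic energy between the minima at the two ends of the path at ωB97M-V/def2-TZVP//B3LYP-D3(BJ)/def2-SVP in the gas phase for the 3-furyl member. Then comes a reaction energy of -41.2 kcal/mol in electronic energy between the minima at the two ends of the path at ωB97M-V/def2-TZVP//B3LYP-D3(BJ)/def2-SVP in the gas phase for the (methoxycarbonyl)methyl member. Next we have a reaction energy of -42.0 kcal/mol in electronic energy between the minima at the two ends of the path at ωB97M-V/def2-TZVP//B3LYP-D3(BJ)/def2-SVP in the gas phase for the 4-pyridyl member. The list closes with a reaction energy of -44.1 kcal/mol in electronic energy between the minima at the two ends of the path at ωB97M-V/def2-TZVP//B3LYP-D3(BJ)/def2-SVP in the gas phase for the 2-furyl member.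

Does the reaction energy go along with the barrier here?

Among the five members, in every pair that differs in both, the lower barrier in electronic energy above the complex of the two partners at ωB97M-V/def2-TZVP//B3LYP-D3(BJ)/def2-SVP in the gas phase goes with the lower reaction energy between the minima at the two ends of the path; in two further pairs the barrier differs though the reaction energy does not.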